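`O=C(C(F)(F)F)[C@@H:3]1[CH2:8][C@@H:10]2[CH:7]=[CH:4][C@H:9]1[CH:11]=[CH:2]2>>O=C(C(F)(F)F)[CH:3]=[CH2:8].[cH:10]1[cH:7][cH:4][cH:9][cH:11][cH:2]1`

`N#Cc1cccc([C@H:3]2[CH2:8][C@@H:10]3[CH:7]=[CH:4][C@H:9]2[CH:11]=[CH:2]3)c1>>N#Cc1cccc([CH:3]=[CH2:8])c1.[cH:10]1[cH:7][cH:4][cH:9][cH:11][cH:2]1`

As drawn, from left to right, either reaction is a retro-Diels-Alder loss of an alkene from a bicyclooctadiene to an arene.

Same in both: the carbon skeleton that reacts. C9 and C10 are the bridgeheads, linked by three two-carbon bridges: C3 and C8, saturated; C4 and C7, joined by a double bond; C2 and C11, also joined by a double bond. C3 is bonded to C9, and C8 to C10. C8 is a plain methylene, while C3 carries one hydrogen and the one substituent.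

In both reactions C10-C8 and C9-C3 break, and no bond forms between atoms that were apart. C3-C8 rises to a double bond. The ring atoms C10, C7, C4, C9, C11 and C2 end up as benzene, the product common to both.

The group that changes sits on C3, directly on an atom that loses a bond. In the trifluoroacetyl member, C3 is bonded to a carbonyl carbon, which carries a trifluoromethyl group. In the 3-cyanophenyl member, C3 is bonded to a benzene ring, with a cyano group meta to that bond.

The other product keeps C3 and C8 with the group still attached. For the trifluoroacetyl member it is a vinyl ketone with a trifluoromethyl group on the carbonyl carbon. For the 3-cyanophenyl member it is a styrene with the cyano group meta to the vinyl group.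

The geometries come from B3LYP-D3(BJ)/def2-SVP for both kinds of energy, the harmonic frequencies from the same level; all barriers here come from one level, B3LYP-D3(BJ)/def2-SVP, in the gas phase; two barriers that lie 1.0 kcal/mol or less apart count as too close to call; a barrier means, for both members, the height above the reactant at its lowest located minimum; a free energy here means 298.15 K and an ideal gas at 1 atm for every molecule.

The trifluoroacetyl member's barrier stands at 18.2 kcal/mol and the 3-cyanophenyl member's at 23.4 kcal/mol in electronic energy, a gap of 5.2 kcal/mol with the trifluoroacetyl member as the lower.

In free energy the calculation gives 16.0 kcal/mol for the trifluoroacetyl member and 20.5 kcal/mol for the 3-cyanophenyl member; the gap is 4.5 kcal/mol, and the lower barrier is the trifluoroacetyl member's.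

The barriers move by -2.2 kcal/mol for the trifluoroacetyl member and by -2.9 kcal/mol for the 3-cyanophenyl member between electronic energy and free energy: the gap (the 3-cyanophenyl member's barrier less the trifluoroacetyl member's) goes from +5.2 kcal/mol to +4.5 kcal/mol and so moves by 0.7 kcal/mol.

With 130 pairs of 110 reactions of this class counted, the sizes of the moves have these medians: 2.9 kcal/mol for a barrier, 0.2 kcal/mol for a gap; for eight of ten gaps the move is 0.6 kcal/mol or less; taken over the 61 pairs whose gap is called in electronic energy: the same order in free energy in 60, the other order in none, too close to call in 1; this pair is one of those counted.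

As for a further pair of this class, what the gap is in electronic energy serves as the estimate in free energy, and eight of ten stay within 0.6 kcal/mol of that; a single barrier is another matter: its median move, 2.9 kcal/mol, is at least twice the gap's, 0.2 kcal/mol; what is counted is what the change of the kind of energy does to a pair's gap, not the error of the harmonic treatment.

This pair's gap moves by 0.7 kcal/mol, beyond the allowance of 0.6 kcal/mol; the order of the two holds, with the trifluoroacetyl member the lower in electronic energy as in free energy.

How often such an estimate holds was counted on some computed cases of the class; for further cases it may hold less often.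

Outside that comparison, on the same geometries, the more reliable ωB97M-V/def2-TZVP gives electronic barriers of 26.8 kcal/mol for the trifluoroacetyl member and 31.7 kcal/mol for the 3-cyanophenyl member.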